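I start from the drawing: `C[Si](C)(C)C(=C\F)/[CH:8]=[CH:5]\[CH:4]=[CH:2]/[CH3:3]>>C[Si](C)(C)/C(=C\F)[CH2:8]/[CH:5]=[CH:4]\[CH:2]=[CH2:3]`. The forecaster reasoned that H3 travels from C3 to C8 along the chain C3, C2, C4, C5, C8. The step drawn here, read from left to right, is a [1,5]-sigmatropic hydrogen shift.

I read the ends of that chain. C3 is a methyl carbon in the reactant. C8 is bonded to the carbon that bears the trimethylsilyl group. That carbon also carries the double bond to the fluorinated carbon.

The forecaster thought the three double bonds of the reactant form one conjugated triene. It reasoned that the product leaves the fluorinated alkene isolated and keeps only a diene. The forecaster argued that an internal double bond also gives way to a terminal one. The step should therefore be uphill, and the forecaster concluded that the transition state should be late. The hydrogen should sit roughly midway but displaced toward C8. H3-C8 should be shorter than H3-C3 at the saddle point. The forecaster reasoned that the lost conjugation should raise the barrier above that of a parent shift.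

Now I turn to the calculation. I fix the convention: barriers are counted from the reactant at its lowest located minimum; unless something else is named they are given in electronic energy, in the gas phase, at ωB97M-V/def2-TZVP//B3LYP-D3(BJ)/def2-SVP. Between the two ends of the step stands a 2.6 kcal/mol reaction energy in electronic energy between the separate, relaxed molecules of the two sides at ωB97M-V/def2-TZVP//B3LYP-D3(BJ)/def2-SVP in the gas phase. How high is the climb? The calculation gives a barrier in electronic energy above the reactant at its lowest located minimum at ωB97M-V/def2-TZVP//B3LYP-D3(BJ)/def2-SVP in the gas phase that comes to 41.3 kcal/mol. The blind forecast of 39.0 kcal/mol for the barrier in electronic energy above the reactant at its lowest located minimum at ωB97M-V/def2-TZVP//B3LYP-D3(BJ)/def2-SVP in the gas phase came out 2.3 kcal/mol too low.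

I go to the geometry. The forming bond comes up now. Its end point is H3-C8 at 1.10 Å at the product end of the path. The optimised saddle point has H3-C8 at 1.46 Å at the transition state. The forecast of 1.36 Å for H3-C8 came out 0.10 Å too short, which counts as a hit.

Now the breaking bond. It starts from H3-C3 at 1.10 Å at the reactant end of the path. At the saddle point I find H3-C3 at 1.44 Å at the transition state. The forecast of 1.43 Å for H3-C3 came out 0.01 Å too short, which counts as a hit.

Lengths are done, and I turn to the bonding. By bond order is meant the Wiberg bond order in the IAO basis, by charge the IAO charge, at B3LYP-D3(BJ)/def2-SVP. The two bonds to the migrating hydrogen come up again: the saddle point carries an H3-C8 bond order of 0.44 at the transition state and an H3-C3 bond order of 0.46.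

Then the carbon chain. I read it off the drawing. C3-C2 rises to a double bond. C4-C5 rises to a double bond. C2-C4 drops to a single bond. C5-C8 drops to a single bond. At the saddle point the first pair has a C3-C2 bond order of 1.41 and a C4-C5 bond order of 1.51. The other pair has a C2-C4 bond order of 1.41 and a C5-C8 bond order of 1.31.

I check the charges on the three atoms at the centre of the shift. The starting structure has H3 with a charge of 0.13 e at the reactant end of the path, C3 with a charge of -0.38 e and C8 with a charge of -0.13 e. Beside them I set H3 with a charge of 0.13 e at the transition state, C3 with a charge of -0.34 e and C8 with a charge of -0.19 e.

What does the path look like as a whole? The path runs in one stage, and along the path H3-C3 and H3-C8 change together.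

Where on that path does the saddle point sit? H3-C3 has covered 52% of the way to its product bond order at the transition state. H3-C8 has covered 48% of the way to its product bond order. The two forming and breaking bonds have made 50% of their change in bond order on average. Alongside stands a synchronicity of 0.96 at the transition state. The blind forecast that the transition state would be late does not hold: the transition state is central.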